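Study notes on one cycloaddition series, starting from the drawings. Take `O=[N+]([O-])c1ccc([C:3]#[N+:2][CH2-:8])cc1.CS[C:1]#[CH:4]>>CS[C:1]1=[CH:4][CH2:8][N:2]=[C:3]1c1ccc([N+](=O)[O-])cc1`, the 4-nitrophenyl member. On one side stands `O=[N+]([O-])c1ccc([C:3]#[N+:2][CH2-:8])cc1`: a chain of three atoms, C3, N2 and C8, with C3 triple-bonded to N2, a formal plus on N2 and a formal minus on C8. C3 carries the 4-nitrophenyl group, and C8 is a methylene end with two hydrogens. On the other side stands the alkyne `CS[C:1]#[CH:4]`: C1 holds the methylthio group through sulfur, and C4 holds one hydrogen.

Two bonds form in every member of the series: C3-C1 and C8-C4. At the transition state of this member the reacting atoms form a ring of five atoms. The product `CS[C:1]1=[CH:4][CH2:8][N:2]=[C:3]1c1ccc([N+](=O)[O-])cc1` is drawn with a five-membered ring of C1, C4, C8, N2 and C3. In this member C1-C4 is drawn triple in the alkyne and double in the product, and C3-N2 is drawn triple in the reactant and double in the product.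

What differs is the group on C3, and that group sits directly on a reacting atom, one of the two carbons of the dipole that take a new bond. The partners are `[CH2-:8][N+:2]#[C:3]CC` with ethyl, `[CH2-:8][N+:2]#[C:3]c1ccccc1` with phenyl and `[CH2-:8][N+:2]#[C:3]C(C)(C)C` with tert-butyl. The alkyne is the same throughout. As drawn, the four fall into two pairs. In the 4-nitrophenyl and phenyl members C3 is bonded to a carbon of a benzene ring, and the two differ by a nitro group on the ring carbon para to C3. In the ethyl and tert-butyl members C3 is bonded to a saturated carbon, which bears two hydrogens and a methyl in the ethyl member and three methyls in the tert-butyl member.

Open questions: how high is the barrier in each member, and do the two pairs separate on it? Which other quantities shift from member to member?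

What follows is electronic energy at ωB97M-V/def2-TZVP on geometries from B3LYP-D3(BJ)/def2-SVP in the gas phase, with each barrier counted from the separated molecules, wherever nothing else is named. Setting one member of each pair side by side, the barrier in electronic energy above the separated molecules at ωB97M-V/def2-TZVP//B3LYP-D3(BJ)/def2-SVP in the gas phase for the 4-nitrophenyl member, 4.2 kcal/mol, and that for the ethyl member, 3.8 kcal/mol, are about the same. For the other two, the barrier in electronic energy above the separated molecules at ωB97M-V/def2-TZVP//B3LYP-D3(BJ)/def2-SVP in the gas phase for the phenyl member, 4.7 kcal/mol, is higher than that for the tert-butyl member, 3.3 kcal/mol. Across the series the calculation spans a range of 1.4 kcal/mol between the lowest and the highest value of the barrier in electronic energy above the separated molecules at ωB97M-V/def2-TZVP//B3LYP-D3(BJ)/def2-SVP in the gas phase in the series.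

Now the reaction energy, one member at a time. Closing the ring comes with a reaction energy of -98.0 kcal/mol in electronic energy between the separate, relaxed molecules of the two sides at ωB97M-V/def2-TZVP//B3LYP-D3(BJ)/def2-SVP in the gas phase for the 4-nitrophenyl member. Beside it stands a reaction energy of -99.2 kcal/mol in electronic energy between the separate, relaxed molecules of the two sides at ωB97M-V/def2-TZVP//B3LYP-D3(BJ)/def2-SVP in the gas phase for the ethyl member. Then there is a reaction energy of -96.5 kcal/mol in electronic energy between the separate, relaxed molecules of the two sides at ωB97M-V/def2-TZVP//B3LYP-D3(BJ)/def2-SVP in the gas phase for the phenyl member. The remaining member has a reaction energy of -97.2 kcal/mol in electronic energy between the separate, relaxed molecules of the two sides at ωB97M-V/def2-TZVP//B3LYP-D3(BJ)/def2-SVP in the gas phase for the tert-butyl member.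

On to the transition states themselves. The charges are IAO charges and the bond orders are of Wiberg's kind, in the IAO basis, at B3LYP-D3(BJ)/def2-SVP. How far have the two new bonds come at that point? On average the two forming bonds stand at 18% of their change in bond order at the transition state of the 4-nitrophenyl member, and on average the two forming bonds stand at 18% of their change in bond order at the transition state of the ethyl member. Likewise on average the two forming bonds stand at 18% of their change in bond order at the transition state of the phenyl member, and on average the two forming bonds stand at 17% of their change in bond order at the transition state of the tert-butyl member. The transition state is early in all four members.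

Next a single distance, the new bond at the methylene end. The optimised structures have C8-C4 measuring 2.43 Å at the transition state of the 4-nitrophenyl member and C8-C4 measuring 2.49 Å at the transition state of the ethyl member. Beside them stand C8-C4 measuring 2.42 Å at the transition state of the phenyl member and C8-C4 measuring 2.46 Å at the transition state of the tert-butyl member.

Then charge, starting at the atom that bears the varied group. The calculation places C3 with a charge of 0.05 e at the transition state of the 4-nitrophenyl member and C3 with a charge of 0.04 e at the transition state of the ethyl member. The other two have C3 with a charge of 0.02 e at the transition state of the phenyl member and C3 with a charge of 0.03 e at the transition state of the tert-butyl member.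

Same question for the methylene carbon. Here we get C8 with a charge of -0.22 e at the transition state of the 4-nitrophenyl member and C8 with a charge of -0.25 e at the transition state of the ethyl member. Then come C8 with a charge of -0.23 e at the transition state of the phenyl member and C8 with a charge of -0.25 e at the transition state of the tert-butyl member.

One quantity still open: how evenly do the two new bonds change? The aryl pair has a synchronicity of 0.86 at the transition state of the 4-nitrophenyl member and a synchronicity of 0.86 at the transition state of the phenyl member. The pair with saturated groups has a synchronicity of 0.88 at the transition state of the ethyl member and a synchronicity of 0.86 at the transition state of the tert-butyl member.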